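A nitrophenyl group and a hydrogen sit on one reacting carbon, and two hydrogens sit on the other, in `O=[N+]([O-])c1cccc([C@H:10]2[CH:6]=[CH:8][CH2:7][CH:3]=[CH:5]2)c1>>O=[N+]([O-])c1cccc(-[c:10]2[cH:6][cH:8][cH:7][cH:3][cH:5]2)c1.[H][H]`. As drawn, from left to right, this step is a loss of dihydrogen from a cyclohexa-1,4-diene to an arene. The reactant holds a six-membered carbon ring that runs C10, C6, C8, C7, C3, C5 and back to C10. C10 bears H10 and the aryl group, a benzene ring with a nitro group meta to the bond that joins it to C10. C7 is a methylene carbon that bears H7 and a second, unnamed hydrogen. Next to these two saturated carbons stand alkene carbons: C6 and C5 are attached to C10, C8 and C3 to C7, and each of the four bears one hydrogen. The two ring double bonds are C6-C8 and C3-C5. The nitro group and the bonds of the aryl ring take no part in the change as drawn, and the bond from C10 to the aryl group is the same on both sides. One product is dihydrogen, with one atom from each saturated carbon: H10-C10 breaks, C7-H7 breaks, and the new bond H10-H7 forms. Within the ring, C10-C6, C10-C5, C8-C7 and C7-C3 gain double-bond character, while C6-C8 and C3-C5 lose double-bond character. The organic product is a nitrobiphenyl with a new benzene ring in place of the diene ring, where C10 bears the nitrophenyl group and C7 bears one hydrogen. Gas phase, electronic energies, barriers from the reactant at its lowest located minimum; the geometries come from B3LYP-D3(BJ)/def2-SVP. Between M06-2X/def2-TZVP and ωB97M-V/def2-TZVP this step's barrier moves by -0.3 kcal/mol: from 49.2 kcal/mol to 48.9 kcal/mol. Of its class 73 steps are computed alike: for them that move has a median of -0.7 kcal/mol, and eight of ten lie between -0.9 kcal/mol and -0.4 kcal/mol: this step lies over the upper end of that span. In eight of ten or more of these steps the class's median, added to the barrier at M06-2X/def2-TZVP, gave the barrier at ωB97M-V/def2-TZVP to within 0.3 kcal/mol: on a next step of the class computed alike allow for that much. This step's own sum, 48.5 kcal/mol, misses its barrier at ωB97M-V/def2-TZVP by 0.4 kcal/mol: more than the allowance.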